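`CC(=O)/[CH:9]=[N+:4](/C)[O-:8].N#CC[CH:1]=[CH2:7]>>CC(=O)[C@@H:9]1[N:4](C)[O:8][CH2:7][C@@H:1]1CC#N`

`CC(=O)/[CH:9]=[N+:4](/C)[O-:8].CO[CH:1]=[CH2:7]>>CO[C@H:1]1[C@@H:9](C(C)=O)[N:4](C)[O:8][CH2:7]1`

As drawn, from left to right, either reaction is a 1,3-dipolar cycloaddition of a nitrone to an alkene.

Both reactions use the same nitrone, and its partner is a terminal alkene in each. The nitrone carbon C9 carries an acetyl group and one hydrogen and is double-bonded to N4; N4 bears a methyl group and O8, with a formal positive charge on N4 and a formal negative charge on O8. The alkene has a methylene end, C7, double-bonded to C1. In both members the two ends of the nitrone, C9 and O8, join the two alkene carbons: C9-C1 forms and O8-C7 forms. As drawn, nothing is cut in two: C9-N4 drops to a single bond and C1-C7 drops to a single bond. One group is changed, and it sits on C1, an atom of the new C9-C1 bond. The cyanomethyl member has a methylene carrying a cyano group there, so a carbon is attached to C1; the methoxy member has a methoxy group, so an oxygen is attached to C1. Each product is a saturated five-membered ring of O8, N4, C9, C1 and C7 with no formal charges. N4 keeps its methyl group, C9 its acetyl group and C1 the varied group.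

Both kinds of energy rest on the geometries computed at B3LYP-D3(BJ)/def2-SVP, and the harmonic frequencies are computed there too; gaps of 1.0 kcal/mol or less are left uncalled; the two barriers have one kind of zero: the separated molecules; the level B3LYP-D3(BJ)/def2-SVP and the gas phase hold for every barrier here; for the free energies every molecule counts as an ideal gas at 1 atm and 298.15 K; two freely moving molecules have become one body at the saddle point, which trades translation and rotation for vibration, and the free energy counts this trade where the electronic energy does not.

In electronic energy the barrier is 9.6 kcal/mol for the cyanomethyl member and 13.4 kcal/mol for the methoxy member: the cyanomethyl member has the lower one, by 3.8 kcal/mol.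

The barriers in free energy are 24.3 kcal/mol for the cyanomethyl member and 27.4 kcal/mol for the methoxy member: the two lie 3.1 kcal/mol apart, and the cyanomethyl member has the lower barrier.

Going from electronic energy to free energy, the barrier of the cyanomethyl member moves by +14.7 kcal/mol, that of the methoxy member by +14.0 kcal/mol; the methoxy member's barrier less the cyanomethyl member's makes a gap of +3.8 kcal/mol before the change and of +3.1 kcal/mol after, a move of 0.7 kcal/mol.

With 161 pairs of 208 reactions of this class counted, the same change of the kind of energy moves a barrier by 14.5 kcal/mol in the median and a pair's gap by 0.5 kcal/mol, sizes without sign; eight of ten gaps move by 0.8 kcal/mol or less; where the gap is called in electronic energy, in 97 pairs, the order holds in free energy in 80, turns in none and is too close to call in 17; the count holds this pair too.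

With a further pair of the class in view, the gap in free energy is usually found within 0.8 kcal/mol of the gap in electronic energy; against a gap's 0.5 kcal/mol, a barrier's own median move is 14.5 kcal/mol: twice as much or more; none of these numbers says how accurate the harmonic treatment is.

Worked on this pair: a move of 0.7 kcal/mol, within the 0.8 kcal/mol that eight of ten keep; the order of the two holds, with the cyanomethyl member the lower in electronic energy as in free energy.

How often such an estimate holds was counted on some computed cases of the class; for further cases it may hold less often.

The members are compared by their exo transition states, and the endo ones are left out.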